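`C1CCC([C:8]([O:6][CH2:2][CH:3]=[CH2:1])=[CH2:4])C1`

A ring of six atoms holds every bond change in this reaction, and at the transition state it has the shape of a chair: C4, C8, O6, C2, C3 and C1, in that order around the ring. The starting material, `C=CCOC(=C)C1CCCC1`, is an ether, and with its atoms labelled it reads `C1CCC([C:8]([O:6][CH2:2][CH:3]=[CH2:1])=[CH2:4])C1`. Oxygen O6 has two carbon neighbours. On one side stands C2, a methylene group, which is joined to C3; C3 bears one hydrogen and is double-bonded to C1, a methylene end. On the other side stands C8, which is double-bonded to C4, a second methylene end. A cyclopentyl ring is the one substituent in the molecule, a saturated ring of five carbons. That ring stands on C8, next to the reacting atoms and outside the ring of six. C1, C2, C3 and C4 carry hydrogen alone.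

In the one step, C4-C1 forms, joining the two methylene ends, and O6-C2 breaks. In the same step, C8-O6 rises to a double bond, C2-C3 rises to a double bond, C4-C8 drops to a single bond and C3-C1 drops to a single bond. Every atom of the reactant stays in the molecule, and the product is an isomer of it.

The product, `C=CCCC(=O)C1CCCC1`, labelled `C1CCC([C:8](=[O:6])[CH2:4][CH2:1][CH:3]=[CH2:2])C1`, is a ketone. O6 is now the carbonyl oxygen and C8 the carbonyl carbon, with the cyclopentyl ring still attached to it. On the other side of C8 runs an open chain: C4 and C1 are two methylene groups in a row, then comes C3, and C2 is the methylene end of the chain, now bonded to carbon alone.

A card of this reaction's class is counted over 43 reactions that we have computed ourselves, each with a path that joins its two ends; each is, as drawn, a Claisen-type [3,3]-sigmatropic rearrangement of an allyl vinyl or allyl aryl ether, sulfide or amine; all of them are computed here along the path that passes through a chair-shaped saddle point, and start from an allyl vinyl ether with at most one group, at position 2. A barrier counts from the minimum at the reactant end of the path; all energies are electronic, at ωB97M-V/def2-TZVP//B3LYP-D3(BJ)/def2-SVP in the gas phase. On the card the middle eight tenths of the barriers run from 22.2 kcal/mol to 31.2 kcal/mol, around a median of 26.8 kcal/mol. How far such an estimate carries, the members show: left out in turn and given the median of the others, they are missed by 2.3 kcal/mol on the mean; for 60% of them the estimate lies within two kcal/mol. Made without this reaction, the estimate is 26.8 kcal/mol. Calculated, the barrier is 31.8 kcal/mol. Among the card's barriers this one lies over the upper end of the span that holds eight of ten. The estimate is 5.0 kcal/mol too low; this miss is larger than the card's mean error, 2.3 kcal/mol. At the saddle point, for C4-C1 the card's middle eight tenths run from 2.31 Å to 2.45 Å, the card's estimate is 2.34 Å, the calculated length 2.35 Å; for O6-C2 the card's middle eight tenths run from 1.86 Å to 1.91 Å, the card's estimate is 1.88 Å, the calculated length 1.89 Å. The saddle point is central, judged by how far the bond changes have come.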